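Which bonds change when this lactone gives up carbon dioxide, and what does its barrier come to?

The bonds to name stand in `CC[C@@:2]1(c2ccco2)[CH2:7][C:6](=O)[O:8]1>>CC[C:2](c1ccco1)=[CH2:7].O=[C:6]=[O:8]`: C7-C6 and C2-O8 break. The step drawn here, read from left to right, is a loss of carbon dioxide from a beta-lactone ([2+2] cycloreversion to an alkene).

The reactant `CC[C@@:2]1(c2ccco2)[CH2:7][C:6](=O)[O:8]1` is a four-membered lactone, and its ring runs from C2 through C7 and C6 to O8. C2 is the carbon bearing the ring oxygen O8; it also carries an ethyl group and a furan ring, joined through the furan carbon next to the furan oxygen, and it is a stereocentre. C7 is a methylene carbon with two hydrogens, lying between C2 and the carbonyl carbon C6. C7-C2 rises to a double bond, which gives the alkene `[CH2:7]=[C:2](CC)c1ccco1`, where C2 is no stereocentre and C7 is a methylene end. O8-C6 rises to a double bond, and C6 leaves with O8 and its carbonyl oxygen as `O=C=O`.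

The structures are the gas-phase ones throughout, and a solvent model is laid on them in single-point calculations; every barrier is taken from the reactant at its lowest located minimum; barriers are told in electronic energy, at B3LYP-D3(BJ)/def2-SVP. For this step the calculation gives a barrier of 25.3 kcal/mol in the gas phase and of 20.5 kcal/mol in a conductor-like polarizable continuum model of toluene, a shift of -4.8 kcal/mol with the change of medium. Taking the 172 counted steps of the class together, the median of the shifts is -2.1 kcal/mol, and -3.5 kcal/mol to -0.3 kcal/mol is the span of eight in ten; this step belongs to those counted and lies below that span. Should a further step of the class come up, the barrier in the gas phase less 2.1 kcal/mol serves as the estimate of the one in the conductor-like model of toluene; the margin on that is 1.8 kcal/mol, the farthest that the span runs from its median; the margin takes up the spread of the shift: how near a continuum model comes to a real solvent is another matter; more than half of the median shift is margin here (1.8 kcal/mol of 2.1 kcal/mol): the direction carries to a further step, the size much less so. Worked through for this step, 25.3 kcal/mol less 2.1 kcal/mol equals 23.2 kcal/mol; in the conductor-like model of toluene the calculation finds 20.5 kcal/mol, a distance of 2.7 kcal/mol, outside the margin; the barrier in the gas phase, left as it is, lies 4.8 kcal/mol from the value computed in the conductor-like model of toluene. B3LYP-D3(BJ)/def2-SVP puts this step's gas-phase barrier too low: on the same geometries ωB97M-V/def2-TZVP gives 33.3 kcal/mol.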